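Bonds to make and break in `COC(OC)[C:4](=[O:7])[CH2:1][B:5]1OCCCO1>>COC(OC)[C:4]([O:7][B:5]1OCCCO1)=[CH2:1]`: B5-O7 forms and B5-C1 breaks. Reading across the two sides of the drawing, C1-C4 rises to a double bond and C4-O7 drops to a single bond. Boron starts on the methylene carbon C1, right next to the ketone carbon C4, and ends on the oxygen O7. C1 ends as the methylene end of an alkene. The carbon with two methoxy groups on C4 is drawn alike on both sides, and the same goes for the six-membered boron ring, made of boron, two oxygens and three carbons.

The step drawn here, read from left to right, is a 1,3-shift of boron from carbon to oxygen in an alpha-boryl ketone.

The saddle point and the minima on both sides were optimised at B3LYP-D3(BJ)/def2-SVP, and every other level here is a single point on those same structures. How high is the barrier at the geometry's own level? What happens to that figure at ωB97M-V/def2-TZVP, and what at ωB97X-D/6-311+G(d,p)? And what is the reaction energy at each of the three? Note to self: shifts go ahead of the barriers.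

Energies are given in electronic energy at B3LYP-D3(BJ)/def2-SVP in the gas phase and a barrier is counted from the reactant at its lowest located minimum, unless something else is named.

Take the two single points in the order of their names. Going from B3LYP-D3(BJ)/def2-SVP to ωB97M-V/def2-TZVP//B3LYP-D3(BJ)/def2-SVP, in electronic energy in the gas phase, lowers the barrier, counted from the reactant at its lowest located minimum, by 2.6 kcal/mol. Now the other single point. Going from B3LYP-D3(BJ)/def2-SVP to ωB97X-D/6-311+G(d,p)//B3LYP-D3(BJ)/def2-SVP, in electronic energy in the gas phase, raises the barrier, counted from the reactant at its lowest located minimum, by 1.2 kcal/mol.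

Next, the barriers themselves, starting from the level of the geometry. The step has a barrier of 33.8 kcal/mol in electronic energy above the reactant at its lowest located minimum at B3LYP-D3(BJ)/def2-SVP in the gas phase. Next comes a barrier of 31.2 kcal/mol in electronic energy above the reactant at its lowest located minimum at ωB97M-V/def2-TZVP//B3LYP-D3(BJ)/def2-SVP in the gas phase. Then comes a barrier of 35.0 kcal/mol in electronic energy above the reactant at its lowest located minimum at ωB97X-D/6-311+G(d,p)//B3LYP-D3(BJ)/def2-SVP in the gas phase.

Now the two ends of the path, product against reactant, with the levels in the same order. The step has a -11.8 kcal/mol reaction energy in electronic energy between the reactant and the product, each at its lowest located minimum at B3LYP-D3(BJ)/def2-SVP in the gas phase. Next comes a -10.8 kcal/mol reaction energy in electronic energy between the reactant and the product, each at its lowest located minimum at ωB97M-V/def2-TZVP//B3LYP-D3(BJ)/def2-SVP in the gas phase. Then comes a -6.9 kcal/mol reaction energy in electronic energy between the reactant and the product, each at its lowest located minimum at ωB97X-D/6-311+G(d,p)//B3LYP-D3(BJ)/def2-SVP in the gas phase.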